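`CN(C)C(=O)c1cccc[c:5]1[O:4][C:1](C)=[S:2]>>CN(C)C(=O)c1cccc[c:5]1[S:2][C:1](C)=[O:4]`

`C[C:1](=[S:2])[O:4][c:5]1ccccc1Oc1ccccc1>>C[C:1]([S:2][c:5]1ccccc1Oc1ccccc1)=[O:4]`

Read from left to right, both reactions drawn here are of one class: each is a 1,3 shift of an aryl group from oxygen to sulfur in O-aryl thiono compounds.

The one difference between the two starting materials is the group on the benzene ring: the dimethylcarbamoyl member carries a carbonyl carbon bonded to a nitrogen with two methyl groups, and the phenoxy member carries an ether oxygen bonded to a second benzene ring. Everything else in the two drawings is the same. Each molecule is an aryl thioacetate with the aryl group on oxygen: C1 bears a methyl group, a double bond to S2 and a single bond to O4, and O4 links C1 to C5, a carbon of the benzene ring. In both reactions, C5-S2 forms and C5-O4 breaks. In the same step, O4-C1 rises to a double bond and C1-S2 drops to a single bond. The varied group is attached to the ring carbon directly bonded to C5, the atom where one bond forms and another breaks. That places it next to a reacting atom and on none of them. Each reaction takes one molecule to one isomer of it. Each product is a thioester with the aryl group on sulfur, S2 now linking C1 to C5, and the varied group stands on the same ring carbon as in the starting material.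

A gap is called only where it is larger than 1.0 kcal/mol; no structure is optimised anew for the other kind of energy: geometries and harmonic frequencies are those of B3LYP-D3(BJ)/def2-SVP; the level and the medium stay the same throughout: B3LYP-D3(BJ)/def2-SVP, in the gas phase; either member's barrier starts from the reactant at its lowest located minimum; the free energies are for 298.15 K, each molecule taken as an ideal gas at 1 atm.

The dimethylcarbamoyl member comes to a barrier of 43.2 kcal/mol in electronic energy, the phenoxy member to one of 41.9 kcal/mol; between the two lies a gap of 1.3 kcal/mol, the phenoxy member being the lower.

The dimethylcarbamoyl member's barrier stands at 40.8 kcal/mol and the phenoxy member's at 40.4 kcal/mol in free energy, a gap of 0.4 kcal/mol: too close to call.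

Going from electronic energy to free energy, the barrier of the dimethylcarbamoyl member moves by -2.4 kcal/mol, that of the phenoxy member by -1.5 kcal/mol; the phenoxy member's barrier less the dimethylcarbamoyl member's makes a gap of -1.3 kcal/mol before the change and of -0.4 kcal/mol after, a move of 0.9 kcal/mol.

Taking the counted pairs of the class together, 160 pairs of 145 reactions, the sizes of the moves have these medians: 1.4 kcal/mol for a barrier, 0.3 kcal/mol for a gap; for eight of ten gaps the move is 0.5 kcal/mol or less; 41 of the pairs have a gap that is called in electronic energy: in free energy the order is kept in 29 of these, turned round in none and too close to call in 12; the class's count takes in this pair too.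

With a further pair of the class in view, the estimate of the gap in free energy is the gap in electronic energy, to within 0.5 kcal/mol in eight cases of ten; a barrier by itself moves by 1.4 kcal/mol in the median, at least twice as far as a gap (0.3 kcal/mol); these numbers are on the change of the kind of energy alone, not on how true the harmonic treatment is.

This pair's gap moves by 0.9 kcal/mol, beyond the allowance of 0.5 kcal/mol; the order of the two is called in electronic energy and too close to call in free energy.

How often such an estimate holds was counted on some computed cases of the class; for further cases it may hold less often.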